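Groups on and next to the reacting atoms, read off the drawing in `CO[C+]([CH:9]=[CH2:6])/[CH:2]=[CH:7]/Cl>>COC1=[CH:2][C@@H:7](Cl)[CH2:6][CH+:9]1`: C7 carries a chlorine and one hydrogen, C6 carries two hydrogens, and a methoxy group sits on the carbon that joins the two arms. As drawn, from left to right, this step is a 4 pi electrocyclic ring closure of a pentadienyl cation. The reactant is an open chain of five carbons, running C6, C9, the methoxy-bearing carbon, C2, C7, with the formal positive charge drawn on the middle one. C9 and C2 flank that charged carbon and carry one hydrogen each. So the chain has two substituents in all: the methoxy group at its centre and the chlorine at one end. Two double bonds are drawn in the reactant, one between C6 and C9 and one between C2 and C7. One bond forms, C6-C7, which joins the two ends of the chain, so a ring closes. C6-C9 drops to a single bond, and C2-C7 drops to a single bond. The carbon-chlorine bond and the methoxy group are drawn the same on both sides. The product is a five-membered carbon ring. In it, C7 is a saturated stereocentre bearing chlorine, hydrogen and the new bond to C6, and C6 is a methylene between C7 and C9. The one double bond of the ring joins C2 to the methoxy-bearing carbon, and the formal positive charge is drawn on C9, which keeps its hydrogen. Electronic energies in the gas phase, barriers from the reactant at its lowest located minimum; both levels on geometries from B3LYP-D3(BJ)/def2-SVP. At B3LYP/def2-SVP this step's barrier is 25.2 kcal/mol, at B3LYP-D3(BJ)/def2-SVP 24.0 kcal/mol: a move by -1.2 kcal/mol. In its class, 188 steps computed alike, the same change comes to -1.3 kcal/mol in the median and to between -2.4 kcal/mol and -0.2 kcal/mol in eight of ten: this step lies inside that span. Add the class's median to a barrier at B3LYP/def2-SVP: in eight of ten or more of these steps the sum lay within 1.1 kcal/mol of the barrier at B3LYP-D3(BJ)/def2-SVP; on a next step of the class allow for as much. For this step too the sum came within the allowance: 23.9 kcal/mol, 0.1 kcal/mol from its barrier at B3LYP-D3(BJ)/def2-SVP; with nothing added the two barriers lie 1.2 kcal/mol apart; this step is one of the 188 steps counted.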